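Begin with what the drawing shows: `C/[CH:6]=[CH:5]/[CH:9](O)[OH:8]`. C9 carries two hydroxyl groups and one hydrogen, and it is bonded to the alkene carbon C5. The other alkene carbon, C6, bears a methyl group and the hydrogen H6. One of the hydroxyl oxygens is O8, and it holds H8.

The products are `[O:8]=[CH:9]O`, `[CH:5]#[C:6]C` and `[H][H]`. Setting the two sides next to each other gives the list of changes. C9-C5 breaks, C6-H6 breaks and O8-H8 breaks. H8-H6 forms. C5-C6 rises to a triple bond, and C9-O8 rises to a double bond. The reacting atoms H6, C6, C5, C9, O8 and H8 form a ring of six atoms at the transition state.

A drawing says nothing about distances. What has to be known next is how the four forming and breaking bonds stand at the saddle point, and whose numbers these are.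

The RGD1 data set gives the saddle point and the energies: electronic energies at B3LYP-D3/TZVP in the gas phase, each side as the set optimised it, each molecule on its own. Ours, on the set's geometries, are the bond orders (Wiberg, IAO basis) and the IAO charges, at B3LYP-D3(BJ)/def2-SVP. The set assigned the saddle point to this reaction with a trained classifier, and it reports no path followed from it at a DFT level.

How long are the four bonds? The optimised saddle point has H8-H6 at 0.85 Å and C6-H6 at 1.61 Å and C9-C5 at 2.08 Å and O8-H8 at 1.42 Å at the transition state.

A length alone is a weak witness, and a sceptic asks for each bond's share of its change. For the new bond between the two hydrogens, H8-H6 has made 60% of its change in bond order. For the carbon-carbon bond, C9-C5 has made 60% of its change in bond order. On these two: at the transition state, C9-C5 and H8-H6 are about equally far along. For the two bonds that hold the hydrogens in the reactant, C6-H6 has made 72% of its change in bond order at the transition state, and O8-H8 has made 68% of its change in bond order.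

Do the two bonds that gain order show it as well? The computed values are a C5-C6 bond order of 2.43 and a C9-O8 bond order of 1.48.

Which side does the saddle point look like? Across the set, the four forming and breaking bonds have made 65% of their change in bond order on average, and the transition state is late.

Only now the price. How high is the climb? The calculation finds an 86.6 kcal/mol barrier above the reactant. How do the two sides compare? The step comes with a reaction energy of 49.1 kcal/mol. And the way back? It faces a reverse barrier of 37.5 kcal/mol above the separate products.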